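How can one and the same saddle point have several barriers, and which of them is the barrier of this step?

Take the bonds to be made and broken. In `C[C@@H:7]1[C:3](=O)[CH:9]=[C:4]1c1ncco1>>C/[CH:7]=[C:4](/c1ncco1)[CH:9]=[C:3]=O`, C3-C7 breaks, and no bond forms between atoms that were apart. The rest is a shift of bond orders as drawn: C3-C9 rises to a double bond, C4-C7 rises to a double bond, and C9-C4 drops to a single bond. The oxygen stays on C3, the methyl group stays on C7 and the oxazole ring stays on C4. The reactant holds a four-membered ring of carbons, and the product has lost that ring.

The step drawn here, read from left to right, is an electrocyclic ring opening of a cyclobutenone to a vinylketene.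

Now the open questions. How high does the saddle point stand over the reactant? Does that height stay put when the kind of energy changes? What becomes of it when another method is used on the same geometries, and when a continuum medium surrounds the molecule? Where does the step end?

A number means something only once its convention is named. Energies are given in electronic energy at ωB97M-V/def2-TZVP//B3LYP-D3(BJ)/def2-SVP in the gas phase, unless something else is named, and a barrier is counted from the reactant at its lowest located minimum. With that convention in place, the step carries a barrier above the reactant at its lowest located minimum, in electronic energy at ωB97M-V/def2-TZVP//B3LYP-D3(BJ)/def2-SVP in the gas phase that comes to 32.3 kcal/mol.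

Start from this bare electronic energy and go from one kind of energy to the next. Taking in the zero-point energy gives a barrier above the reactant at its lowest located minimum, in electronic energy with zero-point energy at ωB97M-V/def2-TZVP//B3LYP-D3(BJ)/def2-SVP in the gas phase that comes to 30.5 kcal/mol. Enthalpy comes next, with a barrier above the reactant at its lowest located minimum, in enthalpy at ωB97M-V/def2-TZVP//B3LYP-D3(BJ)/def2-SVP in the gas phase that comes to 30.5 kcal/mol. The harmonic free energy brings a barrier above the reactant at its lowest located minimum, in free energy (harmonic, 1 atm) at ωB97M-V/def2-TZVP//B3LYP-D3(BJ)/def2-SVP in the gas phase that comes to 30.6 kcal/mol. The treatment of the low modes is the next thing to vary, and it leads to a barrier above the reactant at its lowest located minimum, in free energy (low modes after Grimme, 1 atm) at ωB97M-V/def2-TZVP//B3LYP-D3(BJ)/def2-SVP in the gas phase that comes to 30.5 kcal/mol.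

One choice remains. The standard state of a free energy for a dissolved species is the reference concentration or pressure at which that species is taken to be present. Switching the standard state gives a barrier above the reactant at its lowest located minimum, in free energy (harmonic, 1 M) at ωB97M-V/def2-TZVP//B3LYP-D3(BJ)/def2-SVP in the gas phase that comes to 30.6 kcal/mol. With the low modes treated as well, the same switch gives a barrier above the reactant at its lowest located minimum, in free energy (low modes after Grimme, 1 M) at ωB97M-V/def2-TZVP//B3LYP-D3(BJ)/def2-SVP in the gas phase that comes to 30.5 kcal/mol. The same comparison can also start from the method that made the geometries: at B3LYP-D3(BJ)/def2-SVP in the gas phase, free energy (harmonic, 1 atm) in place of electronic energy lowers the barrier, counted from the reactant at its lowest located minimum, by 1.7 kcal/mol.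

What happens if the structures stay put and only the method for the energy changes? One set of structures, the saddle point and the minima on both sides as optimised at B3LYP-D3(BJ)/def2-SVP, gives a barrier in electronic energy above the reactant at its lowest located minimum in the gas phase of 29.3 kcal/mol at B3LYP-D3(BJ)/def2-SVP, 31.3 kcal/mol at M06-2X/def2-TZVP, 30.8 kcal/mol at PBE0-D3(BJ)/def2-TZVP, 34.5 kcal/mol at ωB97X-D/def2-SVP and 32.3 kcal/mol at ωB97M-V/def2-TZVP. Taken one at a time, in electronic energy in the gas phase, the change from B3LYP-D3(BJ)/def2-SVP to M06-2X/def2-TZVP//B3LYP-D3(BJ)/def2-SVP raises the barrier, counted from the reactant at its lowest located minimum, by 2.0 kcal/mol. For the next method, in electronic energy in the gas phase, the change from B3LYP-D3(BJ)/def2-SVP to PBE0-D3(BJ)/def2-TZVP//B3LYP-D3(BJ)/def2-SVP raises the barrier, counted from the reactant at its lowest located minimum, by 1.5 kcal/mol. For the third, in electronic energy in the gas phase, the change from B3LYP-D3(BJ)/def2-SVP to ωB97X-D/def2-SVP//B3LYP-D3(BJ)/def2-SVP raises the barrier, counted from the reactant at its lowest located minimum, by 5.2 kcal/mol.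

Last comes the surrounding medium, with two continuum models for each of two solvents. The barrier, counted from the reactant at its lowest located minimum, moves by 0.8 kcal/mol, which counts as about the same, on the way from the gas phase into a conductor-like polarizable continuum model of toluene, at B3LYP-D3(BJ)/def2-SVP, in electronic energy. Alongside that, the barrier, counted from the reactant at its lowest located minimum, rises by 1.2 kcal/mol on the way from the gas phase into the SMD (solvation model based on density) continuum model of toluene, at B3LYP-D3(BJ)/def2-SVP, in electronic energy. Turning to the second solvent, the barrier, counted from the reactant at its lowest located minimum, rises by 1.4 kcal/mol on the way from the gas phase into a conductor-like polarizable continuum model of acetonitrile, at B3LYP-D3(BJ)/def2-SVP, in electronic energy. Beside that, the barrier, counted from the reactant at its lowest located minimum, rises by 1.7 kcal/mol on the way from the gas phase into the SMD (solvation model based on density) continuum model of acetonitrile, at B3LYP-D3(BJ)/def2-SVP, in electronic energy.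

Where, then, does the step lead? The step shows a -1.7 kcal/mol reaction energy between the minima at the two ends of the path, in electronic energy at B3LYP-D3(BJ)/def2-SVP in the gas phase. The step also shows a -0.1 kcal/mol reaction energy between the minima at the two ends of the path, in electronic energy at ωB97M-V/def2-TZVP//B3LYP-D3(BJ)/def2-SVP in the gas phase.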